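`C[C:7](C)=[N+:6]=[N-:1].C/[CH:9]=[CH:8]/CO>>C[C:7]1(C)[N:6]=[N:1][C@@H:8](CO)[C@@H:9]1C`

`C[C:7](C)=[N+:6]=[N-:1].C/[CH:9]=[CH:8]/C>>C[C:7]1(C)[N:6]=[N:1][C@H:8](C)[C@H:9]1C`

Each of the two reactions drawn here, read from left to right, is a 1,3-dipolar cycloaddition of a diazo compound to an alkene.

Single change between the two drawings: the group on C8 is hydroxymethyl in the hydroxymethyl member and methyl in the methyl member. The diazo partner is common to both. It carries two methyl groups on C7, a formal positive charge on N6 and a formal negative charge on N1, and C7, N6 and N1 make up its three-atom unit. The alkene partner has its double bond between C9 and C8, with a methyl group on C9 and the varied group on C8, the two trans as drawn. In the hydroxymethyl member this partner is an allylic alcohol, its oxygen one atom out from C8; in the methyl member it is a plain alkene. Two bonds form, C7-C9 and N1-C8, so the varied group sits directly on an atom that takes on a new bond. No bond breaks outright. C7-N6 drops to a single bond, and C9-C8 drops to a single bond. Each product is a five-membered ring of C7, N6, N1, C8 and C9, with a double bond between the two nitrogens, and it keeps the varied group on C8.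

One set of geometries, from B3LYP-D3(BJ)/def2-SVP, serves both levels; either member's barrier starts from the separated molecules; no lower barrier is named where the two lie within 1.0 kcal/mol; the barriers are given in electronic energy, in the gas phase. At B3LYP/def2-SVP the barrier is 19.1 kcal/mol for the hydroxymethyl member and 21.2 kcal/mol for the methyl member: the two lie 2.1 kcal/mol apart, and the hydroxymethyl member has the lower barrier. At B3LYP-D3(BJ)/def2-SVP one finds a barrier of 9.8 kcal/mol for the hydroxymethyl member and of 12.2 kcal/mol for the methyl member; the hydroxymethyl member's is the lower by 2.4 kcal/mol. With the change of level the hydroxymethyl member's barrier moves by -9.3 kcal/mol and the methyl member's by -9.0 kcal/mol; the gap between the two, counted as the methyl member's barrier less the hydroxymethyl member's, changes from +2.1 kcal/mol to +2.4 kcal/mol, by 0.3 kcal/mol. With 122 pairs of 139 reactions of this class counted, a gap moves by 0.5 kcal/mol in the median where a barrier moves by 7.0 kcal/mol (sizes alone), and by 1.1 kcal/mol or less in eight pairs of ten; where the gap is called at B3LYP/def2-SVP, in 102 pairs, the order holds at B3LYP-D3(BJ)/def2-SVP in 97, turns in none and is too close to call in 5; this pair is one of those counted. For a further pair of this class, the gap at B3LYP-D3(BJ)/def2-SVP is estimated as the gap at B3LYP/def2-SVP, plus or minus 1.1 kcal/mol in eight cases of ten; the barriers themselves move at least twice as far: 7.0 kcal/mol in the median against 0.5 kcal/mol; what is counted is what the change of level does to a pair's gap, not the error of either level. With 0.3 kcal/mol, the move of this pair's gap lies within the allowance of 1.1 kcal/mol; the order of the two holds, with the hydroxymethyl member the lower at B3LYP/def2-SVP as at B3LYP-D3(BJ)/def2-SVP.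

How often such an estimate holds was counted on some computed cases of the class; for further cases it may hold less often.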